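`[CH:1]#[N+:3][NH-:8].CC(=O)N[C:9](C)=[CH2:7]`

Five reacting atoms, C1, N3, N8, C7 and C9, form the ring at the saddle point of this step. The reaction as drawn is `[CH:1]#[N+:3][NH-:8].CC(=O)N[C:9](C)=[CH2:7]>>CC(=O)N[C@:9]1(C)[CH:1]=[N:3][NH:8][CH2:7]1`. As drawn, from left to right, this step is a 1,3-dipolar cycloaddition of a nitrile imine to an alkene.

What does the nitrile imine bring to this ring? It brings a chain of three atoms: C1, N3 and N8. C1 bears one hydrogen and is joined to N3 by a triple bond. N3 carries the positive formal charge and has a single bond to N8. N8 carries the negative formal charge and bears one hydrogen.

What does the alkene bring? It brings the two carbons of its double bond, C9 and C7. C7 is a methylene end with two hydrogens. C9 bears a methyl group and an amide nitrogen, and that nitrogen carries one hydrogen and an acetyl group. As drawn, the bonds within the methyl and amide groups stay as they are.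

Which bonds form? There are two new bonds. C1-C9 joins the carbon end of the nitrile imine to the alkene carbon that bears the two groups. N8-C7 joins the nitrogen end to the methylene end.

Which drawn bonds change their order? C1-N3 drops to a double bond. C9-C7 drops to a single bond.

What is new in the product? It has a new ring of five atoms and no formal charges. C1 and N8 each still bear their one hydrogen, and C7 still has two. C9 is now a stereocentre, drawn in one configuration, with four different partners: the methyl group, the amide nitrogen, C1 and C7.

Counted from the separated molecules; in this class two molecules meet at the saddle point; all at B3LYP-D3(BJ)/def2-SVP in the gas phase, the geometries and harmonic frequencies too. Added here is the change in zero-point energy, the energy that a molecule's vibrations keep even at absolute zero. In electronic energy 7.9 kcal/mol, with zero-point energy 9.1 kcal/mol: this reaction's correction comes to +1.2 kcal/mol. In the 176 reactions counted for this class the median correction is +1.4 kcal/mol, four in five from +0.8 kcal/mol to +1.6 kcal/mol. What to try on a further reaction of the class: add 1.4 kcal/mol, allow a margin of 0.6 kcal/mol; at least four cases in five stayed inside that. Here: 9.3 kcal/mol by the sum, 9.1 kcal/mol by the calculation: 0.2 kcal/mol apart, inside the margin.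

How often such an estimate holds was counted on some computed cases of the class; for further cases it may hold less often.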